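`F/[CH:6]=[CH:9]/[CH:2]=[CH2:3].O=C1C=CC(=O)[CH:7]=[C:4]1Br`

Six atoms carry the whole change in this step: C3, C2, C9 and C6 of the fluorinated diene `[CH2:3]=[CH:2]/[CH:9]=[CH:6]/F`, and C4 and C7 of the bromoquinone `O=C1C=CC(=O)[C:4](Br)=[CH:7]1`. C3-C7 forms and C6-C4 forms, which closes a new ring onto the quinone in `O=C1C=CC(=O)[C@@:4]2(Br)[C@@H:6](F)[CH:9]=[CH:2][CH2:3][C@@H:7]12`. Within the diene, C3-C2 drops to a single bond, C9-C6 drops to a single bond, and C2-C9 rises to a double bond; on the quinone side C7-C4 drops to a single bond. C6 bears the fluorine and C4 the bromine. At the saddle point the reacting atoms form a ring of six, and its shape is endo.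

How high is the barrier of this one saddle point, and how does its value depend on the kind of energy, the level and the medium in which it is quoted? A convention is needed at the outset: the level is ωB97M-V/def2-TZVP//B3LYP-D3(BJ)/def2-SVP in the gas phase and the energies are given in electronic energy, unless something else is named; a barrier is counted from the separated molecules. Under that convention the calculation gives a barrier of 13.8 kcal/mol in electronic energy above the separated molecules at ωB97M-V/def2-TZVP//B3LYP-D3(BJ)/def2-SVP in the gas phase.

The kind of energy is varied next. Zero-point energy is the vibrational energy that a molecule keeps even in its lowest vibrational state. With it included, the same saddle point has a barrier of 15.4 kcal/mol in electronic energy with zero-point energy above the separated molecules at ωB97M-V/def2-TZVP//B3LYP-D3(BJ)/def2-SVP in the gas phase. The thermal terms then yield a barrier of 14.7 kcal/mol in enthalpy above the separated molecules at ωB97M-V/def2-TZVP//B3LYP-D3(BJ)/def2-SVP in the gas phase. The next kind in the sequence brings a barrier of 29.1 kcal/mol in free energy (harmonic, 1 atm) above the separated molecules at ωB97M-V/def2-TZVP//B3LYP-D3(BJ)/def2-SVP in the gas phase. As for the size of that step, going from electronic energy to free energy (harmonic, 1 atm) at B3LYP-D3(BJ)/def2-SVP in the gas phase raises the barrier, counted from the separated molecules, by 15.3 kcal/mol. Changing the standard state alone leaves a barrier of 27.2 kcal/mol in free energy (harmonic, 1 M) above the separated molecules at ωB97M-V/def2-TZVP//B3LYP-D3(BJ)/def2-SVP in the gas phase.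

What do other levels give on unchanged geometries? Here, keeping the structures of the saddle point and of the minima on both sides as B3LYP-D3(BJ)/def2-SVP gave them, the barrier in electronic energy above the separated molecules in the gas phase is 6.8 kcal/mol at B3LYP-D3(BJ)/def2-SVP, 18.8 kcal/mol at B3LYP/6-31G(d), 9.4 kcal/mol at M06-2X/6-31G(d), 7.8 kcal/mol at PBE0-D3(BJ)/def2-TZVP and 13.8 kcal/mol at ωB97M-V/def2-TZVP. Against the level of the geometry itself, set against B3LYP-D3(BJ)/def2-SVP, B3LYP/6-31G(d)//B3LYP-D3(BJ)/def2-SVP raises the barrier, counted from the separated molecules, by 12.0 kcal/mol, both in electronic energy in the gas phase. Likewise, set against B3LYP-D3(BJ)/def2-SVP, M06-2X/6-31G(d)//B3LYP-D3(BJ)/def2-SVP raises the barrier, counted from the separated molecules, by 2.5 kcal/mol, both in electronic energy in the gas phase. For the third functional, set against B3LYP-D3(BJ)/def2-SVP, PBE0-D3(BJ)/def2-TZVP//B3LYP-D3(BJ)/def2-SVP moves the barrier, counted from the separated molecules, by 1.0 kcal/mol, which counts as about the same, both in electronic energy in the gas phase.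

The medium is the remaining variable. In the calculation, going from the gas phase to the SMD (solvation model based on density) continuum model of acetonitrile at B3LYP-D3(BJ)/def2-SVP, in electronic energy, lowers the barrier, counted from the separated molecules, by 1.5 kcal/mol. By the same model, going from the gas phase to the SMD (solvation model based on density) continuum model of toluene at B3LYP-D3(BJ)/def2-SVP, in electronic energy, moves the barrier, counted from the separated molecules, by 0.0 kcal/mol, which counts as about the same.

One treatment within the free energies is still open, that of the low modes, and with it the computed value is a barrier of 29.7 kcal/mol in free energy (low modes after Grimme, 1 atm) above the separated molecules at ωB97M-V/def2-TZVP//B3LYP-D3(BJ)/def2-SVP in the gas phase.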